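Start with what you can read off the drawing: `[CH2:2]=[S+:8][O-:4].C[C:6](C)=[CH:9]C=O>>C[C:6]1(C)[O:4][S:8][CH2:2][C@@H:9]1C=O`. As drawn, from left to right, this step is a 1,3-dipolar cycloaddition of a sulfine (a thiocarbonyl oxide) to an alkene. What sits at the reacting atoms? C6 carries two methyl groups, and C9, its double-bond partner, carries one hydrogen and a formyl group. On the other molecule, C2 is a methylene end, double-bonded to S8, and S8, with its formal positive charge, is joined to O4, which has the formal negative charge. Which bonds change? C2-C9 forms, joining the methylene end to the carbon with the formyl group, and O4-C6 forms, joining the oxygen to the carbon with the two methyl groups. C2-S8 drops to a single bond, and C9-C6 drops to a single bond. The product, neutral as drawn, has a five-membered ring of C6, O4, S8, C2 and C9, with C9 a stereocentre. As its zero a barrier has the separated molecules; the structures are the gas-phase ones throughout, and a solvent model is laid on them in single-point calculations; one level serves throughout, B3LYP-D3(BJ)/def2-SVP, and the energies are electronic. From the gas phase to a conductor-like polarizable continuum model of acetonitrile this step's barrier goes from 6.4 kcal/mol to 9.0 kcal/mol: a change of +2.6 kcal/mol. Looking at all 492 counted steps of this class, the shift of the barrier has +2.5 kcal/mol as its median and +1.2 kcal/mol to +3.6 kcal/mol as the span of eight in ten; this step, itself counted, lies within that span. Where a further step of this class comes in, to get the barrier in the conductor-like model of acetonitrile, add 2.5 kcal/mol to the one in the gas phase; the margin on that is 1.3 kcal/mol, the span's greatest distance from the median; such a margin leaves the continuum model's own error aside; with 1.3 kcal/mol of margin on 2.5 kcal/mol, eight cases of ten share the sign of the shift, while its size runs from +1.2 kcal/mol to +3.6 kcal/mol. For the step at hand, 6.4 kcal/mol plus 2.5 kcal/mol gives 8.9 kcal/mol; computed in the conductor-like model of acetonitrile, the barrier is 9.0 kcal/mol; the two lie 0.1 kcal/mol apart, inside the margin; with nothing added the gap would be 2.6 kcal/mol. The def2-SVP basis is too small for the bonds of oxidised sulfur. On the same geometries the more reliable ωB97M-V/def2-TZVP gives this step a gas-phase barrier of 16.4 kcal/mol.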